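`Fc1cccc([C@@H:6]([O:7][CH:1]=[CH2:9])[CH:2]=[CH2:3])c1`

A new bond C9-C3 forms between two terminal methylene carbons, and O7-C6 breaks, in the reactant `Fc1cccc([C@@H:6]([O:7][CH:1]=[CH2:9])[CH:2]=[CH2:3])c1`. This molecule is an ether. On one side, O7 is bonded to C1, which carries a hydrogen and is double-bonded to the terminal methylene carbon C9. On the other side, O7 is bonded to C6, the stereocentre of the reactant. C6 carries four different substituents: O7, a hydrogen, the alkene carbon C2 and a phenyl ring with a fluorine atom meta to C6. C2 carries a hydrogen and is double-bonded to the terminal methylene carbon C3.

The atoms C9, C1, O7, C6, C2 and C3 make up an open chain of six atoms in the reactant, with C9 and C3 at its two ends. Those ends are the carbons that become bonded, so at the transition state the six atoms form a ring, and that ring has the shape of a boat.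

The other bonds of the ring change their order. C1-O7 rises to a double bond, and C1 becomes the carbonyl carbon of an aldehyde, keeping its hydrogen. C9-C1 drops to a single bond. C6-C2 rises to a double bond, and C2-C3 drops to a single bond.

The product `[O:7]=[CH:1][CH2:9][CH2:3]/[CH:2]=[CH:6]/c1cccc(F)c1` is an open-chain unsaturated aldehyde. Its chain runs from the aldehyde carbon C1 through the two methylene carbons C9 and C3 to the alkene carbons C2 and C6, and the double bond is drawn trans. The stereocentre at C6 is gone. The phenyl ring stays on C6, at the opposite end of the chain from the aldehyde group, and its fluorine atom keeps its meta position.

As drawn, this reaction is a Claisen-type [3,3]-sigmatropic rearrangement of an allyl vinyl or allyl aryl ether, sulfide or amine; a card of that class is counted over 42 such reactions that we have computed ourselves, each with a path that joins its two ends; all of them are computed here along the path that passes through a boat-shaped saddle point and forms the new stereogenic double bond in the (E) form, and start from a 4-substituted allyl vinyl ether. At ωB97M-V/def2-TZVP//B3LYP-D3(BJ)/def2-SVP in the gas phase, all energies are electronic; a barrier counts from the minimum at the reactant end of the path. The card's barriers have a median of 34.6 kcal/mol; eight of ten lie between 32.3 kcal/mol and 36.5 kcal/mol. The card's test on itself: each member is left out in turn and given the median of the others; the mean absolute error is 1.3 kcal/mol, and 76% of the estimates lie within two kcal/mol. For this reaction the estimate, the median of the other members, is 34.6 kcal/mol. The barrier from the calculation itself is 34.6 kcal/mol. Against the card's middle eight tenths this barrier lies inside the span. The estimate came out exactly right, to the tenth; the card's mean error is 1.3 kcal/mol. At the saddle point, C9-C3 measures 2.45 Å to 2.62 Å in eight of ten of the card's reactions, 2.55 Å by the card's estimate and 2.61 Å in the calculation; O7-C6 measures 2.00 Å to 2.08 Å in eight of ten of the card's reactions, 2.02 Å by the card's estimate and 2.02 Å in the calculation. Judged by how far the bond changes have come, the transition state is central.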